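`Cl[C:5](=[CH2:4])[CH:1]=[O:8].CO[C:3](OC)=[CH2:2]`

Student: How high is the barrier when these two molecules close a ring, and what does the transition state look like?

Tutor: Let me start where a forecaster started who saw only the drawn structures. The forecaster thought of a cycloaddition in which one molecule supplies four atoms and the other supplies two. It reasoned that the two alkoxy groups on C3 push electron density onto C2, and that C2 should therefore be the nucleophilic end. The forecaster judged C4 to be the electrophilic end, since it was thought to be conjugated to the carbonyl group and further activated by the chlorine on C5. The carbon-carbon contact was therefore expected to be the tighter of the two at the saddle point. The forecaster argued that C3 would be stabilised by its alkoxy groups, so the oxygen should still stand at a greater distance when the barrier is crossed. The forecaster pictured the two molecules as well matched, so it expected a barrier that is easy to cross from the complex. With both new bonds expected to be long, the forecaster concluded that the transition state would be early.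

Now the structures themselves, so that the names are clear: partner A is `[CH2:4]=[C:5](Cl)[CH:1]=[O:8]`, which bears C1, C4, C5 and O8, and partner B is `[CH2:2]=[C:3](OC)OC`, which bears C2 and C3. The whole step is `Cl[C:5](=[CH2:4])[CH:1]=[O:8].CO[C:3](OC)=[CH2:2]>>CO[C:3]1(OC)[O:8][CH:1]=[C:5](Cl)[CH2:4][CH2:2]1`. As drawn, C4-C2 forms and O8-C3 forms, and the product `COC1(OC)CCC(Cl)=CO1` holds a six-membered ring with one oxygen in it.

The geometry comes next, one bond at a time. The optimised saddle point has C4-C2 at 1.99 Å at the transition state. On that carbon-carbon distance, the forecast of 2.15 Å for C4-C2 was 0.16 Å too long. The other contact appears with O8-C3 at 2.92 Å. The forecast of 2.75 Å for O8-C3 was 0.17 Å too short. For scale, the closed ring shows C4-C2 at 1.53 Å at the product end of the path and O8-C3 at 1.43 Å.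

How far have the bonds come? One convention is needed here: by bond order is meant the Wiberg bond order in the IAO basis, by charge the IAO charge. In the calculation, C4-C2 has made 50% of its change in bond order at the transition state, and O8-C3 has made 6% of its change in bond order. The motion across the saddle point has a single imaginary frequency of 425i cm-1, and C4-C2 makes up 96% of the stretching of the two forming bonds in the imaginary mode. Charge moves between the molecules as well: partner B has given up 0.37 e of charge at the transition state. The oxygen can be followed along the way, from O8 with a charge of -0.38 e at the reactant end of the path to O8 with a charge of -0.52 e at the transition state. About the course of the path, the path runs in two stages through a single transition state, with no minimum between them. Over both new bonds, on average the two forming bonds stand at 28% of their change in bond order at the transition state. Concerning the place of the saddle point on the path, the blind forecast that the transition state would be early holds: the saddle point is early.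

That leaves your question about the height. A word on how the energies are counted: barriers are counted from the complex of the two partners; unless something else is named they are given in electronic energy, in the gas phase, at B3LYP-D3(BJ)/def2-SVP. The ring closure comes with a -29.1 kcal/mol reaction energy in electronic energy between the minima at the two ends of the path at B3LYP-D3(BJ)/def2-SVP in the gas phase. For the climb itself the calculation finds a barrier of 9.9 kcal/mol in electronic energy above the complex of the two partners at B3LYP-D3(BJ)/def2-SVP in the gas phase. Set against this number, the blind forecast of 12.0 kcal/mol for the barrier in electronic energy above the complex of the two partners at B3LYP-D3(BJ)/def2-SVP in the gas phase was 2.1 kcal/mol too high.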